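`C[Si](C)(C)[N:9]=[N+:5]=[N-:7].C[C:4](C)=[CH2:8]>>C[Si](C)(C)[N:9]1[N:5]=[N:7][CH2:8][C:4]1(C)C`

`C[Si](C)(C)[N:9]=[N+:5]=[N-:7].C[C:4](C=O)=[CH2:8]>>C[Si](C)(C)[N:9]1[N:5]=[N:7][CH2:8][C@:4]1(C)C=O`

As drawn, from left to right, either reaction is a 1,3-dipolar cycloaddition of an azide to an alkene.

Same in both: the azide is trimethylsilyl azide, a chain N9, N5, N7 with N9 on silicon, N5 carrying the formal plus charge and N7 the formal minus. The alkene also shares a frame: a bare methylene end, C8, double-bonded to C4, and C4 carries a methyl group. Two bonds form, N9-C4 and N7-C8, so the two end nitrogens of the azide span the two alkene carbons. No bond breaks as drawn. C4-C8 drops to a single bond, and N9-N5 drops to a single bond; N5-N7 is drawn double on either side. The one change is the second group on C4. In the methyl member it is a methyl group and the alkene is isobutene; in the formyl member it is a formyl group and the alkene is methacrolein. That group sits directly on C4, an atom of the new N9-C4 bond. Each product is a triazoline, a five-membered ring of N9, N5, N7, C8 and C4, with the trimethylsilyl group on N9. In the methyl member, C4 of the product holds two methyl groups; in the formyl member, it holds one methyl and one formyl group and is a stereocentre, drawn as a single configuration.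

Both levels use one set of geometries, optimised at B3LYP-D3(BJ)/def2-SVP; gaps of 1.0 kcal/mol or less are left uncalled; the barriers are given in electronic energy, in the gas phase; the zero of both barriers is the separated molecules.

At B3LYP/def2-SVP one finds a barrier of 27.1 kcal/mol for the methyl member and of 22.7 kcal/mol for the formyl member; the gap is 4.4 kcal/mol, and the lower barrier is the formyl member's.

For the methyl member the barrier at B3LYP-D3(BJ)/def2-SVP is 18.0 kcal/mol, for the formyl member it is 13.0 kcal/mol: the two lie 5.0 kcal/mol apart, and the formyl member has the lower barrier.

From B3LYP/def2-SVP to B3LYP-D3(BJ)/def2-SVP the methyl member's barrier moves by -9.1 kcal/mol and the formyl member's by -9.7 kcal/mol: the gap (the formyl member's barrier less the methyl member's) goes from -4.4 kcal/mol to -5.0 kcal/mol and so moves by 0.6 kcal/mol.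

For the 490 pairs counted in this class, which 505 reactions make up, a single barrier moves by a median of 7.5 kcal/mol, the gap of a pair by a median of 0.6 kcal/mol, signs left aside; eight of ten gaps stay within 1.3 kcal/mol; of the 267 pairs whose gap is called at B3LYP/def2-SVP, the order at B3LYP-D3(BJ)/def2-SVP is the same in 218, the reverse in 1 and too close to call in 48; this pair is one of those counted.

For a further pair of this class, what the gap is at B3LYP/def2-SVP serves as the estimate at B3LYP-D3(BJ)/def2-SVP, and eight of ten stay within 1.3 kcal/mol of that; against a gap's 0.6 kcal/mol, a barrier's own median move is 7.5 kcal/mol: twice as much or more; what is counted is what the change of level does to a pair's gap, not the error of either level.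

Here the gap moves by 0.6 kcal/mol, which is within the allowance of 1.3 kcal/mol; the pair's order holds: the formyl member has the lower barrier at B3LYP/def2-SVP and at B3LYP-D3(BJ)/def2-SVP.

How often such an estimate holds was counted on some computed cases of the class; for further cases it may hold less often.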